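`N#C[C:1]([CH:4]=[CH2:2])=[CH2:9].C[N:6]=[O:8]`

Bonds to make: C2-N6 forms and C9-O8 forms, and these are the two new links in the step. Nothing is cut outright. The rest is bookkeeping on the multiple bonds: C2-C4 drops to a single bond, C1-C9 drops to a single bond, N6-O8 drops to a single bond, and C4-C1 rises to a double bond.

Now the molecules. The diene is `[CH2:2]=[CH:4][C:1](=[CH2:9])C#N`, an open four-carbon chain that runs C2, C4, C1, C9. Its two ends, C2 and C9, are plain methylene ends with two hydrogens each and no substituent. The inner carbon C4 carries one hydrogen. The other inner carbon, C1, carries the cyano group, so that group stands directly next to the end C9 and one carbon further from the end C2.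

The partner is nitrosomethane, `C[N:6]=[O:8]`, a very small molecule: a methyl group on N6, and O8 attached to N6 and to nothing else. N6 and O8 are the two reacting atoms here, and the methyl group stands directly on one of them.

At the transition state the reacting atoms form a ring of six atoms, and the approach is exo.

The product is `C[N:6]1[CH2:2][CH:4]=[C:1](C#N)[CH2:9][O:8]1`. Walking round its six-membered ring gives N6, C2, C4, C1, C9, O8, and back to N6, so nitrogen and oxygen are neighbours in the ring. The methyl group stays on N6, which now has three carbon or oxygen neighbours counting C2 and O8. The cyano group stays on C1, now an alkene carbon of the ring, and it is untouched itself. C4 is the other alkene carbon and keeps its hydrogen. C2 is a ring methylene between N6 and C4, and C9 is a ring methylene between C1 and O8.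

54 reactions that we have computed ourselves make up a card of this reaction's class: each, as drawn, a hetero-Diels-Alder reaction of a diene with a heterodienophile, each with a path that joins its two ends; all of them are computed here along the path that takes the exo approach, form pairings other than those of a cyclopentadiene, a furan, butadiene or a 1-substituted open-chain diene with an aliphatic aldehyde, and have 7 to 10 non-hydrogen atoms in all. The level is ωB97M-V/def2-TZVP//B3LYP-D3(BJ)/def2-SVP in the gas phase, the energies are electronic, and a barrier counts from the separated molecules. On the card the middle eight tenths of the barriers run from 19.9 kcal/mol to 29.4 kcal/mol, around a median of 22.3 kcal/mol. The card's test on itself: each member is left out in turn and given the median of the others; the mean absolute error is 2.8 kcal/mol, and 52% of the estimates lie within two kcal/mol. This reaction's own estimate, made without it, is 22.3 kcal/mol. The barrier from the calculation itself is 21.8 kcal/mol. Among the card's barriers this one lies inside the span that holds eight of ten. The estimate came out 0.5 kcal/mol too high, a miss smaller than the card's mean error of 2.8 kcal/mol. At the saddle point, C2-N6: between 1.74 Å and 2.08 Å in eight of ten of the card's reactions, 1.95 Å by the card's estimate, 1.96 Å in the calculation; C9-O8: between 2.00 Å and 2.30 Å in eight of ten of the card's reactions, 2.19 Å by the card's estimate, 2.23 Å in the calculation. By how far its bonds have changed, this is an early transition state.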